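`C[C:5](=[O:9])[C:2](C)=[C:6](C)C`

Which bonds change when this unsaturated ketone closes on itself, and how high is the barrier of that step?

The ring of atoms in which the bonds change has four atoms at the saddle point, and they carry the labels C5, C2, C6 and O9 in the reaction as drawn: `C[C:5](=[O:9])[C:2](C)=[C:6](C)C>>C[C:5]1=[C:2](C)[C:6](C)(C)[O:9]1`. This step is classed by the bonds that change in it: a carbon-oxygen bond forms, a carbon-carbon single bond becomes a double bond, a carbon-carbon double bond becomes a single bond and a carbon-oxygen double bond becomes a single bond; the other members are steps that start from one molecule, taken from a public data set and computed anew, that share this pattern. The sorting looks at the changing bonds and at which of them share an atom, at nothing beyond in the molecule; the members hold up to 8 non-hydrogen atoms.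

Start with the reactant, an open-chain ketone. Its carbonyl carbon C5 bears a methyl group and the double bond to O9, and its third bond runs to C2. C2 is an alkene carbon with a methyl group of its own and the double bond to C6, and C6 ends the chain with two methyl groups. The oxygen O9 and the alkene end C6 are the two atoms that the new bond joins: C6-O9 forms. C5-O9 drops to a single bond, C2-C6 drops to a single bond, and C5-C2 rises to a double bond. The product is a four-membered ring of three carbons and one oxygen. In it C6 is a saturated carbon bearing O9, C2 and its two methyl groups, and O9 is an ether oxygen between C5 and C6.

The two barriers are taken from the minimum at the reactant end of the path; one level serves throughout, B3LYP-D3(BJ)/def2-SVP in the gas phase, for geometries and harmonic frequencies too; in this class one molecule passes through the saddle point. A barrier with zero-point energy is the electronic barrier plus the change in the energy that vibrations retain at absolute zero. A correction of -1.8 kcal/mol leads from this step's barrier of 46.2 kcal/mol in electronic energy to 44.4 kcal/mol with zero-point energy. In the 108 steps counted for this class the median correction is -0.9 kcal/mol, four in five from -1.6 kcal/mol to -0.3 kcal/mol; this step's correction lies under that range. On a further step of the class take 0.9 kcal/mol off the electronic barrier and keep a margin of 0.7 kcal/mol: that held in at least four of five counted steps. On this step the rule predicts 45.3 kcal/mol, the calculation finds 44.4 kcal/mol, 0.9 kcal/mol away, outside the margin.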